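Two bonds have to break in `C[N:2]1[C:3](=[O:4])[C:6](=O)[CH:8]=[C:5]1C1CCC1>>C/[N:2]=[C:5](\C1CCC1)[CH:8]=[C:6]=O.[C-:3]#[O+:4]`, N2-C3 and C3-C6, but which bonds have to form?

The step drawn here, read from left to right, is a loss of carbon monoxide from a pyrrole-2,3-dione to an imidoylketene.

On the left stands one molecule, with a five-membered ring of one nitrogen and four carbons. In it, N2 carries a methyl group and is bonded to C3 and C5. C3 and C6 are neighbouring carbonyl carbons, C3 with O4 and C6 with an oxygen of its own. C8 carries one hydrogen and is double-bonded to C5, and C5 carries a cyclobutyl group. On the right stand two molecules. The two breaks take C3 and O4 out of the ring as a unit, and that unit is carbon monoxide, with a triple bond between C3 and O4, a formal negative charge on C3 and a formal positive charge on O4. The other molecule is an open chain running from N2 through C5 and C8 to C6. No bond on the right joins two atoms that were apart on the left. Within the chain, N2-C5 rises to a double bond, C8-C5 drops to a single bond and C6-C8 rises to a double bond. C6 now bears two double bonds, one to C8 and one to its oxygen.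

A reaction energy is the difference between the separate, relaxed molecules of the two sides; the comparison is of electronic energies in the gas phase; one set of geometries, optimised at B3LYP-D3(BJ)/def2-SVP, serves both levels.

At B3LYP-D3(BJ)/def2-SVP this step's reaction energy is 43.9 kcal/mol; at B3LYP-D3(BJ)/def2-TZVP it is 35.2 kcal/mol: the reaction energy shifts by -8.7 kcal/mol.

Within the class, over 226 counted steps, shifts run from -9.6 kcal/mol to -8.5 kcal/mol in eight cases of ten, with a median of -9.1 kcal/mol; among those counted, this step lies inside that span.

For a further step of this class, take 9.1 kcal/mol off the value at B3LYP-D3(BJ)/def2-SVP, and the result estimates that step's reaction energy at B3LYP-D3(BJ)/def2-TZVP; 0.6 kcal/mol is the margin (how far that span reaches from its median); that margin is on the change of level alone.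

For this step the rule yields 43.9 kcal/mol less 9.1 kcal/mol, that is 34.8 kcal/mol; the value computed at B3LYP-D3(BJ)/def2-TZVP is 35.2 kcal/mol; the two values lie 0.4 kcal/mol apart, inside the margin.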